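What sits on the reacting atoms? In the first reactant, `C[C:5](C)=[CH:1]N`, C1 carries an amino group and one hydrogen, and C5, joined to it by a double bond, carries two methyl groups. In the second reactant, `C=[C:9](C)[NH:8]N`, C9 carries a methyl group and a terminal methylene group, and it is bonded to N8, the inner nitrogen of a hydrazino group.

Which bonds change? Both channels share two items: N8-C9 breaks, and C5-C1 drops to a single bond. The fork lies in the two new bonds. In channel 1, C9-C5 forms and N8-C1 forms, giving `C=[C:9](C)[C:5](C)(C)[C@H:1](N)[NH:8]N`, where C1 bears two nitrogen atoms. In channel 2, C9-C1 forms and N8-C5 forms, giving `C=[C:9](C)[C@@H:1](N)[C:5](C)(C)[NH:8]N`, where the hydrazino group stands on the carbon with the two methyl groups. In each channel the reacting atoms form a ring of four atoms at the transition state.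

What would one expect from the structures alone? The forecaster reasoned that the amino group would push electron density onto C5 and leave C1 able to carry positive charge. It reasoned that N8 should depart with its electrons as N8-C9 stretches, and that C9 should become the electron-seeking end. To the forecaster, channel 1 would pair each electron-giving end with an electron-seeking one, while channel 2 would pair like with like. The forecaster thought that the meeting of two substituted carbons should weigh somewhat against channel 1, but it judged that the electronic pairing should count for more. The forecaster expected that channel 1 would have the lower barrier by a clear margin.

How are the energies counted? Throughout, energies are given in electronic energy at B3LYP-D3/TZVP in the gas phase, unless something else is named, and a barrier is counted from the separate reactants, each as the data set optimised it on its own. The energies are the RGD1 data set's own, at B3LYP-D3/TZVP; the set assigned each saddle point to its reaction with a trained classifier and reports no path followed from any of them at a DFT level; bond orders and charges are ours, at B3LYP-D3(BJ)/def2-SVP on the data set's geometries.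

Now the two barriers: the blind forecast that channel 1 would have the lower barrier does not hold: the barrier in electronic energy at B3LYP-D3/TZVP in the gas phase (above the separate reactants, each as the data set optimised it on its own) on channel 1, 56.8 kcal/mol, and that on channel 2, 57.1 kcal/mol, are about the same.

How wide is the gap? Set side by side, the barrier in electronic energy at B3LYP-D3/TZVP in the gas phase (above the separate reactants, each as the data set optimised it on its own) of channel 2 and that of channel 1 lie 0.3 kcal/mol apart, which counts as about the same. On the question of a winner, channel 1 and channel 2 lie too close to name a winner.

What do the two product sides say? As computed, the reaction energy in electronic energy at B3LYP-D3/TZVP in the gas phase (between the molecules of the two sides, each as the data set optimised it on its own) on channel 1, -10.9 kcal/mol, and that on channel 2, -11.3 kcal/mol, are about the same.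

How far have the bonds come at each saddle point? Here by bond order is meant the Wiberg bond order in the IAO basis, by charge the IAO charge, at B3LYP-D3(BJ)/def2-SVP on the data set's geometries. For the position, the transition state is central in both channels. For the mean progress, the mean share of their change in bond order that the three forming and breaking bonds have made at the transition state of channel 2, 42%, is smaller than that at the transition state of channel 1, 49%.

Which bond stands where in channel 1? At the transition state of channel 1, N8-C1 is less advanced than C9-C5, and N8-C1 is further along than N8-C9 at the transition state of channel 1.

And in channel 2? At the transition state of channel 2, N8-C5 and C9-C1 are about equally far along, and at the transition state of channel 2, N8-C9 is less advanced than C9-C1.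

How evenly do the bonds change? On that measure, the synchronicity at the transition state of channel 1, 0.73, and that at the transition state of channel 2, 0.78, are about the same.

Where does the charge sit in the four-atom ring? Channel 1 has a charge of 0.07 e on C1 at the transition state of channel 1 and a charge of -0.02 e on C5. Channel 2 has a charge of -0.16 e on C1 at the transition state of channel 2 and a charge of 0.16 e on C5. For the nitrogen that changes its carbon partner, the charge on N8 at the transition state of channel 1, -0.20 e, is more negative than that at the transition state of channel 2, -0.12 e.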